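Which bonds change in `C[C:1](/[CH:7]=[C:2](\N)O)=[CH:5]\N>>C[C:1]1=[CH:7][C:2](N)(O)[CH:5]1N`, and how high is the barrier of this step? In the reactant `C[C:1](/[CH:7]=[C:2](\N)O)=[CH:5]\N`, C2 carries an amino group and a hydroxyl group, and C5, at the other end of the carbon chain, carries an amino group and one hydrogen. C1, next to C5, carries a methyl group, and C7, next to C2, carries one hydrogen. Sorted by what happens to the bonds, this step stands with steps that start from one molecule, from a public data set, recomputed alike, in which likewise a carbon-carbon bond forms, a carbon-carbon single bond becomes a double bond and two carbon-carbon double bonds become single bonds. Of a structure only the changing bonds, and which of them have an atom in common, decide on membership; 10 non-hydrogen atoms is the largest member's size. The reactant is an open-chain conjugated diene: the double bonds C1-C5 and C2-C7 are joined through the single bond C1-C7. The new bond C2-C5 forms between the two ends of this diene, and C1, C7, C2 and C5 make up a ring of four atoms at the saddle point. C2-C7 drops to a single bond, C1-C5 drops to a single bond, and C1-C7 rises to a double bond. The product `C[C:1]1=[CH:7][C:2](N)(O)[CH:5]1N` is a cyclobutene: C2 is now a saturated ring carbon that bears the amino and hydroxyl groups, and C5 is a saturated ring carbon that bears an amino group and one hydrogen. Electronic energies in the gas phase, barriers from the minimum at the reactant end of the path; both levels on geometries from B3LYP-D3(BJ)/def2-SVP. The barrier of this step: 37.0 kcal/mol at B3LYP-D3(BJ)/def2-SVP; 37.2 kcal/mol at ωB97M-V/def2-TZVP; the move, +0.2 kcal/mol. For that change the class's median is +1.2 kcal/mol over 388 steps computed alike; eight of ten lie between -0.1 kcal/mol and +2.5 kcal/mol; this step lies inside that span. A median move of +1.2 kcal/mol against an allowance of 1.3 kcal/mol: on a next step of this class computed alike the median settles little; the barrier at B3LYP-D3(BJ)/def2-SVP with the median added came within that allowance of the barrier at ωB97M-V/def2-TZVP in eight of ten or more of these steps. Taken as it is, this step's barrier at B3LYP-D3(BJ)/def2-SVP misses the one at ωB97M-V/def2-TZVP by 0.2 kcal/mol; adding the median gives 38.2 kcal/mol and leaves 1.0 kcal/mol: within the allowance; for this one step adding the median widens the miss. This step is itself among the 388 steps counted.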